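`O=C1CC[N+:8](=[CH2:5])[N-:9]1.COB(OC)[C:6]#[CH:2]`

Note to self, start from the drawing. On the left, C6 of the alkyne carries a dimethoxyboryl group and C2 carries one hydrogen, while C5 is a methylene end on N8 and N9 stands next to a ring carbonyl: `O=C1CC[N+:8](=[CH2:5])[N-:9]1.COB(OC)[C:6]#[CH:2]>>COB(OC)[C:6]1=[CH:2][CH2:5][N:8]2CCC(=O)[N:9]21`.

As drawn, from left to right, this step is a 1,3-dipolar cycloaddition of an azomethine imine to an alkyne.

The azomethine imine is a five-membered ring made of two adjacent nitrogens, a carbonyl carbon and two methylene carbons. Its formal charges are drawn on those nitrogens: N8 has the positive charge and a double bond out of the ring to C5, and N9 has the negative charge and a bond to the carbonyl carbon. The other molecule is a terminal alkyne, with its triple bond between C6 and C2. The product has no formal charges and is a bicycle of two five-membered rings sharing one nitrogen-nitrogen bond. Two bonds form: C5-C2 and N9-C6. No bond is lost outright. C5-N8 drops to a single bond, and C2-C6 is drawn double on the product side. In the product, C5 is a methylene group between N8 and C2, C2 has its one hydrogen, and C6 is bonded to boron and N9.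

Only the level of the energy changes: the geometries are those of B3LYP-D3(BJ)/def2-SVP; all energies are electronic energies in the gas phase; by reaction energy is meant the difference between the separate, relaxed molecules of the two sides. This step's reaction energy is -50.5 kcal/mol at B3LYP/def2-SVP and -58.6 kcal/mol at B3LYP-D3(BJ)/def2-SVP: a shift of -8.1 kcal/mol. Within the class, over 137 counted steps, the same change of level shifts the reaction energy by -7.9 kcal/mol in the median, by -9.4 kcal/mol to -6.8 kcal/mol in eight of ten; this step, one of those counted, lies inside that span. Given a further step of the class, the reaction energy at B3LYP-D3(BJ)/def2-SVP is estimated as the one at B3LYP/def2-SVP less 7.9 kcal/mol, give or take 1.5 kcal/mol, as far as that span reaches from the median; what the margin covers is the shift's spread among the counted steps, not the error of either level. For this step the rule yields -50.5 kcal/mol less 7.9 kcal/mol, that is -58.4 kcal/mol, where B3LYP-D3(BJ)/def2-SVP gives -58.6 kcal/mol, a gap of 0.2 kcal/mol, inside the margin. This step's reaction energy is better taken from ωB97M-V/def2-TZVP, which on the same geometries gives -55.7 kcal/mol.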